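Two new bonds have to be made in `Cl[C:3]1=[CH:4]C[CH:2]=[CH:8]1.Fc1cccc([CH:6]=[O:7])c1>>Fc1cccc([C@H:6]2[C@@H:4]3C[C@@H:2]([CH:8]=[C:3]3Cl)[O:7]2)c1`: C4-C6 closes onto the aldehyde carbon, and C2-O7 closes onto the aldehyde oxygen. C4-C3 drops to a single bond. C8-C2 drops to a single bond, C6-O7 drops to a single bond, and C3-C8 rises to a double bond. The chlorine stays on C3, the fluorinated aryl ring stays on C6, and the methylene carbon of the old five-membered ring ends up as a one-atom bridge between C4 and C2. The step drawn here, read from left to right, is a hetero-Diels-Alder reaction of a diene with a heterodienophile. At the transition state the reacting atoms form a ring of six atoms, and its shape is endo.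

A chemist planning this step asks for the barrier. How high is it? Which kind of energy is being quoted, and from which zero is it counted?

Unless something else is named, barriers are counted from the separated molecules and given in electronic energy, in the gas phase, at ωB97M-V/def2-TZVP//B3LYP-D3(BJ)/def2-SVP. For this saddle point the calculation finds a barrier of 18.1 kcal/mol in electronic energy above the separated molecules at ωB97M-V/def2-TZVP//B3LYP-D3(BJ)/def2-SVP in the gas phase. Zero-point energy comes in next, with a barrier of 20.0 kcal/mol in electronic energy with zero-point energy above the separated molecules at ωB97M-V/def2-TZVP//B3LYP-D3(BJ)/def2-SVP in the gas phase as the result. Enthalpy is the next rung, and there the saddle point stands at a barrier of 19.2 kcal/mol in enthalpy above the separated molecules at ωB97M-V/def2-TZVP//B3LYP-D3(BJ)/def2-SVP in the gas phase.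

What enters a rate equation is the work it takes to bring the reactants up to the transition state, with the motions of the molecules counted along with their bonding. On that scale the computed value is a barrier of 33.5 kcal/mol in free energy (harmonic, 1 atm) above the separated molecules at ωB97M-V/def2-TZVP//B3LYP-D3(BJ)/def2-SVP in the gas phase. The treatment of low modes is the next thing to change, and it gives a barrier of 34.4 kcal/mol in free energy (low modes after Grimme, 1 atm) above the separated molecules at ωB97M-V/def2-TZVP//B3LYP-D3(BJ)/def2-SVP in the gas phase. With the standard state changed, the harmonic treatment comes to a barrier of 31.6 kcal/mol in free energy (harmonic, 1 M) above the separated molecules at ωB97M-V/def2-TZVP//B3LYP-D3(BJ)/def2-SVP in the gas phase. The Grimme treatment on that same standard state comes to a barrier of 32.5 kcal/mol in free energy (low modes after Grimme, 1 M) above the separated molecules at ωB97M-V/def2-TZVP//B3LYP-D3(BJ)/def2-SVP in the gas phase.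

Which zero, though? So far everything has stood on the separated molecules. The second zero carries a barrier of 24.3 kcal/mol in electronic energy above the complex of the two partners at ωB97M-V/def2-TZVP//B3LYP-D3(BJ)/def2-SVP in the gas phase. Its free-energy counterpart is a barrier of 28.3 kcal/mol in free energy (harmonic, 1 atm) above the complex of the two partners at ωB97M-V/def2-TZVP//B3LYP-D3(BJ)/def2-SVP in the gas phase.

And where does the step lead? The path shows a 1.0 kcal/mol reaction energy in electronic energy between the minima at the two ends of the path at B3LYP-D3(BJ)/def2-SVP in the gas phase. The step gives a -4.6 kcal/mol reaction energy in electronic energy between the minima at the two ends of the path at ωB97M-V/def2-TZVP//B3LYP-D3(BJ)/def2-SVP in the gas phase.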